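`COC(OC)[CH2:9][OH:5].C[N:2]=[CH2:7]`

H9-C7 and H5-N2 are the bonds to be made, and H9-C9 and O5-H5 the bonds to be broken, in `COC(OC)[CH2:9][OH:5].C[N:2]=[CH2:7]>>COC(OC)[CH:9]=[O:5].C[NH:2][CH3:7]`.

As drawn, from left to right, this step is an uncatalysed transfer of two hydrogens from an alcohol to an imine.

What are the two molecules on the left? The alcohol has its hydroxyl oxygen O5, bearing H5, on C9. C9 also bears H9, a second hydrogen and a carbon with two methoxy groups and one hydrogen. The imine has a methyl group on N2 and a double bond from N2 to the methylene end C7.

Where do the two hydrogens end up? H5 passes from O5 to N2, where H5-N2 is the new bond. H9 passes from C9 to C7, where H9-C7 forms.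

What becomes of the bonds between the heavy atoms? C9-O5 rises to a double bond, and C7-N2 drops to a single bond.

What stands on the right? One product is an aldehyde, with one hydrogen on C9 and the carbon with two methoxy groups beside it. The other is dimethylamine: N2 bears the former H5 and two methyl groups, and C7 is one of these, with the former H9 among its three hydrogens.

Does any atom carry a formal charge? None does, on either side.

All energies are electronic energies in the gas phase; each reaction energy is taken between the separate, relaxed molecules of the two sides; the geometries come from B3LYP-D3(BJ)/def2-SVP and stay the same at both levels.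

This step's reaction energy is -3.6 kcal/mol at B3LYP-D3(BJ)/def2-SVP and -2.9 kcal/mol at B3LYP-D3(BJ)/def2-TZVP; the shift is +0.7 kcal/mol.

In this class, with 168 steps counted, the shift has its median at +2.1 kcal/mol; +1.2 kcal/mol to +3.2 kcal/mol holds eight of ten; this step, one of those counted, lies under that span.

For a further step of this class, add 2.1 kcal/mol to its reaction energy at B3LYP-D3(BJ)/def2-SVP to estimate the one at B3LYP-D3(BJ)/def2-TZVP, give or take 1.1 kcal/mol (how far that span reaches from its median); that margin is on the change of level alone.

For this step the rule yields -3.6 kcal/mol plus 2.1 kcal/mol, that is -1.5 kcal/mol; the calculation at B3LYP-D3(BJ)/def2-TZVP has -2.9 kcal/mol, 1.4 kcal/mol away, outside the margin.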